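How high is the pass between the two structures we have on the board? Let us write them down: `C[O:4][C:3][CH2:1]c1cccc(C(F)(F)F)c1>>C[O:4]/[CH:3]=[CH:1]/c1cccc(C(F)(F)F)c1`. As drawn, from left to right, this step is a 1,2-shift of hydrogen in a singlet carbene.

We read the left side carefully. C3 carries the methoxy oxygen O4 and C1, and it has no hydrogen at all. C1 carries two hydrogens, one of them H1, and the aryl ring, which has a trifluoromethyl group meta to the chain. On the right, the former H1 sits on C3. We need one bond to form, H1-C3, and one to break, H1-C1, and C1-C3 rises to a double bond. O4-C3 is drawn single on both sides. The oxygen stands on the carbon that receives the hydrogen; the ring stands on the carbon that gives it up.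

That leaves us with questions. Where does H1 stand at the saddle point, between its old carbon and its new one? How far has each bond changed there? What does O4-C3 look like on the way? Which way does charge move as H1 crosses? Only then do we come back to the height.

We begin with distances. The left end of our drawing has an H1-C1 distance of 1.11 Å at the reactant end of the path, and the right end has an H1-C3 distance of 1.09 Å at the product end of the path. The saddle point between them has lengths of 1.32 Å for H1-C3 and 1.33 Å for H1-C1 at the transition state.

For the progress of the bonds we need a measure: by bond order is meant the Wiberg bond order in the IAO basis, by charge the IAO charge, at B3LYP-D3(BJ)/def2-SVP. The two bonds to the moving hydrogen stand at H1-C3 with a bond order of 0.45 at the transition state and H1-C1 with a bond order of 0.45. H1-C3 has made 47% of its change in bond order, and H1-C1 has made 51% of its change in bond order. The skeleton of the molecule shows C1-C3 with a bond order of 1.39 and O4-C3 with a bond order of 1.21. The saddle point is central. Along the path the bonds change in one stage.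

Now the charge. At the carbene centre the calculation has a charge of 0.00 e on C3 at the reactant end of the path and a charge of -0.11 e on C3 at the transition state. The neighbouring carbon shows a charge of -0.28 e on C1 at the reactant end of the path and a charge of -0.18 e on C1 at the transition state. The travelling hydrogen carries a charge of 0.13 e on H1 at the reactant end of the path and a charge of 0.23 e on H1 at the transition state.

Back to the height we asked about. The level is ωB97X-D/def2-TZVP//B3LYP-D3(BJ)/def2-SVP in the gas phase and the energies are given in electronic energy, unless something else is named; a barrier is counted from the reactant at its lowest located minimum. For the passage of H1 from C1 to C3, the calculation finds a barrier in electronic energy above the reactant at its lowest located minimum at ωB97X-D/def2-TZVP//B3LYP-D3(BJ)/def2-SVP in the gas phase that comes to 20.4 kcal/mol.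

Where does the step end? The calculation closes it with a -51.5 kcal/mol reaction energy in electronic energy between the separate, relaxed molecules of the two sides at ωB97X-D/def2-TZVP//B3LYP-D3(BJ)/def2-SVP in the gas phase.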